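`CO[c:3]1[cH:2][cH:1]o[cH:7]1.C1CC1[CH:8]=[O:5]>>CO[C:3]1=[CH:2][C@H:1]2O[C@@H:7]1[C@@H:8](C1CC1)[O:5]2`

`Br[c:3]1[cH:2][cH:1]o[cH:7]1.C1CC1[CH:8]=[O:5]>>Br[C:3]1=[CH:2][C@@H:1]2O[C@H:7]1[C@H:8](C1CC1)[O:5]2`

The two reactions shown share their class: either one, taken from left to right as drawn, is a hetero-Diels-Alder reaction of a diene with a heterodienophile.

One swap separates the two drawings: the methoxy member has a methoxy group on C3, the bromo member a bromine atom there. The atom labels are the same in both, and one account covers the pair. On the left-hand side of each member stand two separate molecules: a furan ring with that group on C3, and cyclopropanecarbaldehyde, with C8 as the aldehyde carbon and O5 as its oxygen. In the furan, C1 and C7 are the two carbons bonded to the ring oxygen, C2 is bonded to C1, and C3 lies between C2 and C7. On the right-hand side of each member stands one bicyclic molecule. It has two bonds that the left-hand side lacks, C7-C8 and C1-O5, and these close a six-membered ring through C1, C2, C3, C7, C8 and O5. C8-O5, C7-C3 and C2-C1 each drop to a single bond, and C3-C2 rises to a double bond. The changed group sits on C3 on both sides. C3 is itself an atom whose bonds change. It stands next to C7, one end of the C7-C8 bond, and C2 lies between it and C1.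

The four reaction energies are electronic energies, computed for the gas phase; reaction energies are ranked with their signs, the more negative being the lower, and not ranked at 1.0 kcal/mol or less apart; the four numbers rest on the structures optimised at B3LYP-D3(BJ)/def2-SVP; both reaction energies are defined alike: the difference between the separate, relaxed molecules of the two sides, with the left-hand side subtracted.

At B3LYP-D3(BJ)/def2-SVP, 2.7 kcal/mol is computed as the reaction energy of the methoxy member, 6.4 kcal/mol as that of the bromo member, so that the methoxy member lies 3.7 kcal/mol lower.

For the reaction energy at B3LYP-D3(BJ)/def2-TZVP the calculation returns 7.5 kcal/mol for the methoxy member and 10.8 kcal/mol for the bromo member; the methoxy member's reaction energy is the lower of the two, by 3.3 kcal/mol.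

Run the bromo member's reaction forwards and the methoxy member's backwards, on paper: the energy of that exchange is the bromo member's reaction energy less the methoxy member's.

The shifts from B3LYP-D3(BJ)/def2-SVP to B3LYP-D3(BJ)/def2-TZVP are +4.8 kcal/mol (the methoxy member) and +4.4 kcal/mol (the bromo member); the difference was +3.7 kcal/mol and becomes +3.3 kcal/mol: a change of 0.4 kcal/mol.

The count for this class covers 527 pairs built from 530 reactions: signs aside, the median is 6.7 kcal/mol for a reaction energy's shift and 0.4 kcal/mol for a difference's change, and 1.0 kcal/mol bounds the change in eight pairs out of ten; a lower member is named at B3LYP-D3(BJ)/def2-SVP in 381 pairs; at B3LYP-D3(BJ)/def2-TZVP that member stays lower in 360, gives way in 2, and the call is too close in 19; this pair was itself counted.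

Given a further pair from this class, the difference at B3LYP-D3(BJ)/def2-SVP serves as the estimate at B3LYP-D3(BJ)/def2-TZVP, to within 1.0 kcal/mol eight times out of ten; the lower member stays the lower in 360 of 381 pairs that can be ranked; single reaction energies are shifted at least twice as much, 6.7 kcal/mol against 0.4 kcal/mol in the median; what is measured is the change of level, not the error of either level.

For this pair the rule is off by 0.4 kcal/mol, a miss within the 1.0 kcal/mol that covers eight pairs in ten; at B3LYP-D3(BJ)/def2-SVP as at B3LYP-D3(BJ)/def2-TZVP, the lower reaction energy belongs to the methoxy member.

How often such an estimate holds was counted on some computed cases of the class; for further cases it may hold less often.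

The reaction energies are better taken from ωB97M-V/def2-TZVP, which on the same geometries gives -1.8 kcal/mol for the methoxy member and +2.3 kcal/mol for the bromo member.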